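`CO[C@@H:1]1[C:9](=O)[CH:4]=[C:6]1OC(F)(F)F>>CO/[CH:1]=[C:6](/OC(F)(F)F)[CH:4]=[C:9]=O`

`CO[C@@H:1]1[C:9](=O)[CH:4]=[C:6]1O[Si](C)(C)C>>CO/[CH:1]=[C:6](/O[Si](C)(C)C)[CH:4]=[C:9]=O`

One class holds both reactions shown: taken from left to right as drawn, either one is an electrocyclic ring opening of a cyclobutenone to a vinylketene.

One swap separates the two: the trifluoromethoxy member has a trifluoromethoxy group where the trimethylsiloxy member has a trimethylsiloxy group, bound through its oxygen to C6 in both. Now the left-hand side, same skeleton for both members: a four-membered ring holding a ketone and a carbon-carbon double bond. Reading round it, C1 carries a methoxy group and a hydrogen, C9 is the carbonyl carbon, C4 carries a hydrogen, and C6 carries the varied group. The right-hand side of each member is an open chain, with the methoxy group at the C1 end and the carbonyl oxygen at the C9 end. Bond changes, the same in both members: C1-C9 breaks; C6-C1 rises to a double bond; C9-C4 rises to a double bond; C4-C6 drops to a single bond. Worth noting for the varied group: on both sides it stands directly on C6, an atom whose bonds to C1 and C4 both change. The broken bond lies next to it, through C1. C9 has no bond to C6 on either side.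

Lower means more negative or less positive, and a lower member is named only where the two differ by more than 1.0 kcal/mol; both reaction energies are defined alike: the difference between the reactant and the product, each at its lowest located minimum, with the left-hand side subtracted; the same structures, those optimised at B3LYP-D3(BJ)/def2-SVP, are used at both levels; gas phase and electronic energy are common to the four reaction energies.

For the reaction energy at B3LYP/def2-SVP the calculation returns -5.7 kcal/mol for the trifluoromethoxy member and 3.8 kcal/mol for the trimethylsiloxy member, so that the trifluoromethoxy member lies 9.5 kcal/mol lower.

The trifluoromethoxy member has a reaction energy of -5.3 kcal/mol at B3LYP-D3(BJ)/def2-SVP, the trimethylsiloxy member one of 3.7 kcal/mol; the trifluoromethoxy member's reaction energy is the lower of the two, by 9.0 kcal/mol.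

The trimethylsiloxy member's reaction energy less the trifluoromethoxy member's equals the energy of an exchange on paper, in which the trimethylsiloxy member's reaction runs forwards and the trifluoromethoxy member's backwards.

Between B3LYP/def2-SVP and B3LYP-D3(BJ)/def2-SVP the shifts in reaction energy are +0.4 kcal/mol for the trifluoromethoxy member, -0.1 kcal/mol for the trimethylsiloxy member: the difference goes from +9.5 kcal/mol to +9.0 kcal/mol, a change of 0.5 kcal/mol.

The count for this class covers 350 pairs built from 307 reactions: the median shift of a reaction energy is 0.6 kcal/mol in size, the median change of a difference 0.4 kcal/mol; eight in ten differences change by 0.8 kcal/mol or less; ranking is possible at B3LYP/def2-SVP for 253 pairs: at B3LYP-D3(BJ)/def2-SVP the ranking comes out the same in 238, opposite in none, too close to call in 15; that count includes this pair.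

If the pair is a new one of this class, the difference at B3LYP/def2-SVP serves as the estimate at B3LYP-D3(BJ)/def2-SVP, to within 0.8 kcal/mol eight times out of ten; in 238 of the 253 ranked pairs the lower member stays the same; the 0.4 kcal/mol of a difference compares with 0.6 kcal/mol for a reaction energy on its own: larger, though not double; agreement between the two settings is counted; the accuracy of either level is a separate matter.

Carried over unchanged, this pair's difference would be off by 0.5 kcal/mol, within the 0.8 kcal/mol allowed; the trifluoromethoxy member stays the lower member, at B3LYP/def2-SVP and at B3LYP-D3(BJ)/def2-SVP.

How often such an estimate holds was counted on some computed cases of the class; for further cases it may hold less often.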